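`c1c(C)ccc(c1)S(n1c(c(c2ccccc21)C#CC[O:7][C@H:8]1[CH2:5][C@H:6]([NH2:10])[C@H:3]([OH:1])[C@H:2]([CH3:4])[O:9]1)-c1ccccc1)(=O)=O`

A: What moves is the ring C8-C5-C6-C3-C2-O9 in this molecule: `c1c(C)ccc(c1)S(n1c(c(c2ccccc21)C#CC[O:7][C@H:8]1[CH2:5][C@H:6]([NH2:10])[C@H:3]([OH:1])[C@H:2]([CH3:4])[O:9]1)-c1ccccc1)(=O)=O`

B: No bond forms or breaks: this is a tetrahydropyran ring moving out of its chair. C8 bears O7, and from O7 a methylene and an alkyne lead out to an indole. That indole carries a phenyl group on one carbon and a toluenesulfonyl group on its nitrogen. Around the ring sit the amine N10 on C6, the hydroxyl O1 on C3 and the methyl C4 on C2.

A: How do those groups stand?

B: O7 on C8 is axial, N10 on C6 is equatorial, O1 on C3 is axial and C4 on C2 is equatorial in the starting chair. The path starts from this chair, which need not be the lower one.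

A: What supplied the numbers?

B: Both geometries and energies come from OrbMol v2 (a neural network potential).

A: Before those numbers, here is the blind forecast, made from the drawing and the motion alone.

B: The forecaster took the ring for a sugar with a single ring oxygen and started from the ordinary chair-to-twist-boat cost, judged slightly easier than in cyclohexane because carbon–oxygen bonds are shorter. O7, axial on C8 beside O9, was thought to enjoy full overlap between the ring oxygen lone pair and the exocyclic carbon–oxygen bond, and the forecaster expected twisting to spoil that alignment and charge the end state a little. C4 and N10, equatorial and content, were expected to turn roughly isoclinal at little cost, perhaps with flagpole-like contacts. The forecaster pictured the hydroxyl O1 donating a hydrogen bond to N10 and judged that the torsion about C3-C6 could stay near gauche and keep it, perhaps slightly strained. Contact between O7 and O1 across the ring was dismissed as minor, and the indole sulfonyl arm on its flexible tether was cast as a spectator. The forecaster therefore settled on a barrier a little above the baseline, with the twist-boat also lifted somewhat.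

A: Which forms bound the path?

B: From the chair the ring passes to a twist-boat.

A: What was the model fitted to?

B: The potential approximates ωB97M-V in def2-TZVPD.

A: How tall is the pass?

B: Gas-phase electronic energy is meant, measured from the starting form, save where noted. The ring crosses a barrier of 10.4 kcal/mol in electronic energy. The barrier belongs to one initial conformer. The same climb carries a free energy barrier of 9.6 kcal/mol at 298 K (Grimme's treatment of low modes), and the return runs over a barrier of 4.9 kcal/mol in electronic energy for the way back.

A: Where does the path end?

B: The end lies 5.5 kcal/mol above the start in electronic energy. In free energy at 298 K the end lies at 5.3 kcal/mol against the start. At the saddle point the ring's puckering amplitude comes to 0.56 Å; it is 0.54 Å in the chair and 0.76 Å in the twist-boat.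

A: How did the forecast fare?

B: On the barrier in electronic energy the forecaster named 10.8 kcal/mol, which is 0.4 kcal/mol too high. On the end minus the start in electronic energy the forecaster named 6.5 kcal/mol, which is 1.0 kcal/mol too high.

A: What lies past the twist-boat?

B: This is the first leg of a ring inversion; the way on to the other chair was not computed.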